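Two dienes meet one ketone. The methyl member pairs the diene `[CH2:5]=[CH:3][C:2](=[CH2:6])C` with `[CH2:8]=[CH:4]C(=O)C(F)(F)F`, and the fluoro member pairs the diene `[CH2:5]=[CH:3][C:2](=[CH2:6])F` with the same ketone. The ketone's carbonyl carries a trifluoromethyl group and is attached to C4, while C8, the other alkene carbon, is a plain methylene end. On the diene, C5 and C6 are the two methylene ends, and C3 carries one hydrogen. C2 carries the group that varies.

Two bonds form, C5-C8 and C6-C4. C3-C2 rises to a double bond, while C5-C3, C2-C6 and C8-C4 each drop to a single bond. The varied group therefore sits on an atom that gains no new bond to a partner, right next to C6, which does.

What should that one change do? The forecaster reasoned that a methyl group would act as a mild donor and make the diene a better partner for an acceptor alkene. It thought that fluorine would withdraw through its bonds more strongly than it donates through its lone pairs, and that this would make the diene a poorer partner. The forecaster expected the pairing of C6 with C4 to spend part of the methyl group's benefit on a mismatched orientation. It judged that the general activation by methyl should outweigh that penalty. The forecaster expected the methyl member to have the lower barrier.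

What follows is electronic energy at ωB97M-V/def2-TZVP on geometries from B3LYP-D3(BJ)/def2-SVP in the gas phase wherever nothing else is named, with each barrier counted from the separated molecules. On the ordering of the two members, the blind forecast that the methyl member would have the lower barrier holds: the barrier in electronic energy above the separated molecules at ωB97M-V/def2-TZVP//B3LYP-D3(BJ)/def2-SVP in the gas phase for the methyl member, 11.4 kcal/mol, is lower than that for the fluoro member, 14.3 kcal/mol. The blind forecast of 1.2 kcal/mol for the gap by which the methyl member would lie below the other, both barriers taken in electronic energy above the separated molecules at ωB97M-V/def2-TZVP//B3LYP-D3(BJ)/def2-SVP in the gas phase, came out 1.7 kcal/mol too small, which counts as a hit. Set side by side, the barrier in electronic energy above the separated molecules at ωB97M-V/def2-TZVP//B3LYP-D3(BJ)/def2-SVP in the gas phase of the fluoro member lies 2.9 kcal/mol above that of the methyl member.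

What happens at the bonds themselves? C6 is bonded directly to C2, while C5 is reached through C3. The bond to ask about is therefore C6-C4, with C5-C8 beside it. C5-C8 at the transition state of the methyl member, 2.01 Å, is shorter than C6-C4, 2.70 Å, and C5-C8 at the transition state of the fluoro member, 2.01 Å, is shorter than C6-C4, 2.69 Å.

How far has each bond come on the way to the product? The bond orders are of Wiberg's kind, in the IAO basis, at B3LYP-D3(BJ)/def2-SVP. At the transition state of the methyl member, C5-C8 is further along than C6-C4, and C5-C8 is further along than C6-C4 at the transition state of the fluoro member. The two members are about the same in the C5-C8 distance, the C6-C4 distance, the share of its change in bond order that C5-C8 has made and the share of its change in bond order that C6-C4 has made, all at the transition state. As for the place of the saddle point on the path, the transition state is early in both members.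

Where does the step end? Each member closes to a cyclohexene that keeps the varied group on C2, now on the double bond to C3. The reaction energy in electronic energy between the separate, relaxed molecules of the two sides at ωB97M-V/def2-TZVP//B3LYP-D3(BJ)/def2-SVP in the gas phase for the methyl member, -47.2 kcal/mol, and that for the fluoro member, -46.7 kcal/mol, are about the same.

And the two barriers at the level that supplied the geometries? The barrier in electronic energy above the separated molecules at B3LYP-D3(BJ)/def2-SVP in the gas phase for the methyl member, 3.0 kcal/mol, is lower than that for the fluoro member, 6.8 kcal/mol.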